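`C[S@:1](=[O:3])[S:5][CH2:7]c1ccc(Cl)cc1`

Here are the bonds to be made and broken, H7-O3, H7-C7 and S5-S1, in `C[S@:1](=[O:3])[S:5][CH2:7]c1ccc(Cl)cc1>>C[S:1][OH:3].Clc1ccc([CH:7]=[S:5])cc1`. The step drawn here, read from left to right, is a syn elimination of a thiosulfinate over five centres, giving a thiocarbonyl compound and a sulfenic acid.

What do you have on the left? One molecule, `C[S@:1](=[O:3])[S:5][CH2:7]c1ccc(Cl)cc1`. Its S1 carries a methyl group, a double bond to O3 and a single bond to S5, and it is drawn with a defined configuration. S5 is bonded in turn to C7, a methylene carbon that holds H7, another hydrogen and a benzene ring with a chlorine para to C7. And on the right? Two separate molecules. One is the sulfenic acid `C[S:1][OH:3]`, in which S1 bears the methyl group and O3, and O3 bears the former H7. The other is the thiocarbonyl compound `[S:5]=[CH:7]c1ccc(Cl)cc1`, in which C7 bears S5, one hydrogen and the chlorinated ring. What is new on the product side? H7-O3 forms, as H7 passes from C7 to O3. What is gone? H7-C7 breaks, and S5-S1 breaks, which leaves two molecules where there was one. And the pairs of atoms that stay bonded? C7-S5 rises to a double bond, and S1-O3 drops to a single bond.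

The comparison is of electronic energies in the gas phase; each reaction energy is taken between the separate, relaxed molecules of the two sides; one set of geometries, optimised at B3LYP-D3(BJ)/def2-SVP, serves both levels. From B3LYP-D3(BJ)/def2-SVP to B3LYP-D3(BJ)/def2-TZVP this step's reaction energy goes from 12.6 kcal/mol to 19.8 kcal/mol; that is a shift of +7.2 kcal/mol. In this class, with 83 steps counted, the shift has a median of +7.1 kcal/mol, eight of ten from +5.6 kcal/mol to +8.2 kcal/mol; among those counted, this step lies inside that span. For a further step in this class, the reaction energy at B3LYP-D3(BJ)/def2-TZVP is estimated as the one at B3LYP-D3(BJ)/def2-SVP plus 7.1 kcal/mol, allowing 1.5 kcal/mol, as far as that span reaches from the median; that margin is on the change of level alone. This step by the rule: 12.6 kcal/mol plus 7.1 kcal/mol comes to 19.7 kcal/mol; the calculation at B3LYP-D3(BJ)/def2-TZVP has 19.8 kcal/mol; the difference, 0.1 kcal/mol, is inside the margin.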